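Acetaldehyde `CC=O` and isobutene `C=C(C)C` combine to one ring product in the step `C[CH:3]=[O:2].C[C:9](C)=[CH2:7]>>C[CH:3]1[O:2][C:9](C)(C)[CH2:7]1`. How high is the barrier of this step, and what is its reaction energy? The convention for the answer: barriers are counted from the separate reactants, each as the data set optimised it on its own; unless something else is named they are given in electronic energy, in the gas phase, at B3LYP-D3/TZVP. The RGD1 data set reports no path followed from this saddle point at a DFT level; it assigned the saddle point to this reaction with a trained classifier; the energies, at B3LYP-D3/TZVP, are the set's own, and the bond orders and charges are ours, at B3LYP-D3(BJ)/def2-SVP on the set's geometries.

Which bonds change? The drawn structures settle that. In the reactants C3 and O2 share a double bond, and C9 and C7 share another. In the product all four atoms sit in one ring of four. C7-C3 forms and C9-O2 forms. C9-C7 drops to a single bond, and C3-O2 drops to a single bond. C9 bears two methyl groups, C7 bears only hydrogen, and C3 bears one methyl group and one hydrogen.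

What kind of transition state goes with this? The four reacting atoms make up a ring of four atoms at the saddle point. The forecaster reasoned that a symmetric closure of four centres would be unfavourable in orbital terms, so it expected one new bond to be much further made than the other. The forecaster thought that the two methyl groups on C9 would push electron density toward C7 and could stabilise positive charge on C9. It reasoned that C3 would be the electrophilic carbon of the carbonyl group. One would therefore expect a short carbon-carbon contact and a much longer carbon-oxygen contact at the saddle point.

How long are the two new bonds there? The calculation gives lengths of 1.74 Å for C7-C3 and 2.29 Å for C9-O2 at the transition state. On the carbon-carbon contact: the forecast of 2.05 Å for C7-C3 came out 0.31 Å too long. On the carbon-oxygen contact: the forecast of 2.45 Å for C9-O2 came out 0.16 Å too long.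

How far has each bond changed? A word on the measures used: the bond orders are of Wiberg's kind, in the IAO basis and the charges are IAO charges, at B3LYP-D3(BJ)/def2-SVP on the data set's geometries. On the two new bonds: C7-C3 has made 68% of its change in bond order at the transition state, and C9-O2 has made 33% of its change in bond order. The two former double bonds appear in the calculation as C9-C7 with a bond order of 1.18 and C3-O2 with a bond order of 1.24. As for the position of the whole: the saddle point is central.

Where does the charge sit? On the side where the ring is open, the calculation gives a charge of 0.28 e on C9 at the transition state and a charge of -0.64 e on O2.

How high is the barrier? The forecaster expected a high one. It reasoned that both reactants would be stable closed-shell molecules and that charge separation would be costly with no solvent at hand, even with the methyl groups on C9 helping. The calculation gives a barrier of 47.4 kcal/mol in electronic energy at B3LYP-D3/TZVP in the gas phase (above the separate reactants, each as the data set optimised it on its own). On the barrier: the blind forecast of 38.0 kcal/mol for the barrier in electronic energy at B3LYP-D3/TZVP in the gas phase (above the separate reactants, each as the data set optimised it on its own) came out 9.4 kcal/mol too low.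

What does the ring product give back? The calculation yields a reaction energy in electronic energy at B3LYP-D3/TZVP in the gas phase (between the molecules of the two sides, each as the data set optimised it on its own) that comes to -4.7 kcal/mol. For the opening of the ring into its two parts it yields a reverse barrier in electronic energy at B3LYP-D3/TZVP in the gas phase (above the product as the data set optimised it on its own) that comes to 52.1 kcal/mol.

In short: a barrier of 47.4 kcal/mol in electronic energy at B3LYP-D3/TZVP in the gas phase (above the separate reactants, each as the data set optimised it on its own); a reaction energy of -4.7 kcal/mol in electronic energy at B3LYP-D3/TZVP in the gas phase (between the molecules of the two sides, each as the data set optimised it on its own).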